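`c1cncc([C:5]2=[CH:4][CH2:9]O[CH2:1]2)c1`

The pyridine ring sits on C5, and C5 is bonded to C1. C4 carries one hydrogen and is bonded to C9. The ring oxygen stands between C1 and C9, and these two carbons hold the hydrogens that leave, H1 on C1 and H9 on C9. The ring drawn in `[CH:4]1=[C:5](c2cccnc2)[CH2:1]O[CH2:9]1` has five members, one of them an oxygen.

Which bonds must change on the way to `c1cncc(-[c:5]2[cH:4][cH:9]o[cH:1]2)c1`? H1-C1 and C9-H9 break, and H1-H9 forms. C1-C5 rises to a double bond, C4-C9 rises to a double bond, and C5-C4 drops to a single bond.

As drawn, from left to right, this step is a loss of dihydrogen from a five-membered ring (a 1,4-elimination across the ring).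

How hard should this be? The forecaster reasoned that both carbon-hydrogen bonds must stretch toward a hydrogen-hydrogen contact before the product ring offers any gain. The forecaster expected that stretching to be costly. The pyridine ring on C5 should ease the climb slightly through conjugation with the new ring.

Would the products repay the cost? The forecaster judged that two lost carbon-hydrogen bonds would outweigh one new hydrogen-hydrogen bond and the gain of the furan ring. It expected the products to lie above the reactant in electronic energy.

Unless something else is named, an energy here is an electronic energy at ωB97M-V/def2-TZVP on geometries from B3LYP-D3(BJ)/def2-SVP in the gas phase, and a barrier is counted from the reactant at its lowest located minimum.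

How high is the saddle point? The calculation arrives at a barrier of 54.1 kcal/mol in electronic energy above the reactant at its lowest located minimum at ωB97M-V/def2-TZVP//B3LYP-D3(BJ)/def2-SVP in the gas phase. The blind forecast of 47.0 kcal/mol for the barrier in electronic energy above the reactant at its lowest located minimum at ωB97M-V/def2-TZVP//B3LYP-D3(BJ)/def2-SVP in the gas phase came out 7.1 kcal/mol too low.

What separates the two sides of the step? Here the step carries a 14.7 kcal/mol reaction energy in electronic energy between the separate, relaxed molecules of the two sides at ωB97M-V/def2-TZVP//B3LYP-D3(BJ)/def2-SVP in the gas phase. The blind forecast of 8.0 kcal/mol for the reaction energy in electronic energy between the separate, relaxed molecules of the two sides at ωB97M-V/def2-TZVP//B3LYP-D3(BJ)/def2-SVP in the gas phase came out 6.7 kcal/mol too low.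

Does the path offer a second starting point? It has a minimum of its own at the reactant end, and from there the climb comes to a barrier of 54.1 kcal/mol in electronic energy above the minimum at the reactant end of the path at ωB97M-V/def2-TZVP//B3LYP-D3(BJ)/def2-SVP in the gas phase.

What does a change of level do to one and the same saddle point? The barrier in electronic energy above the reactant at its lowest located minimum in the gas phase, always with the saddle point and the minima on both sides as optimised at B3LYP-D3(BJ)/def2-SVP, comes to 51.4 kcal/mol at B3LYP-D3(BJ)/def2-SVP, 50.4 kcal/mol at PBE0-D3(BJ)/def2-SVP, 51.3 kcal/mol at PBE0-D3(BJ)/def2-TZVP, 55.5 kcal/mol at ωB97X-D/def2-TZVP and 54.1 kcal/mol at ωB97M-V/def2-TZVP.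

The level of the geometry serves as the reference for each shift. Taking the double-zeta pair first, going from B3LYP-D3(BJ)/def2-SVP to PBE0-D3(BJ)/def2-SVP//B3LYP-D3(BJ)/def2-SVP, in electronic energy in the gas phase, moves the barrier, counted from the reactant at its lowest located minimum, by 1.0 kcal/mol, which counts as about the same. Next, going from B3LYP-D3(BJ)/def2-SVP to PBE0-D3(BJ)/def2-TZVP//B3LYP-D3(BJ)/def2-SVP, in electronic energy in the gas phase, moves the barrier, counted from the reactant at its lowest located minimum, by 0.1 kcal/mol, which counts as about the same. Finally, going from B3LYP-D3(BJ)/def2-SVP to ωB97X-D/def2-TZVP//B3LYP-D3(BJ)/def2-SVP, in electronic energy in the gas phase, raises the barrier, counted from the reactant at its lowest located minimum, by 4.2 kcal/mol.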